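The forecaster could see the structures and the bonds that change, along with the level and the medium, and it had no number from the calculation. The step on the page is `C=CC[N:6]=[N+:2]=[N-:1].C1COC([C:3]#[CH:4])O1>>C=CC[n:6]1[n:2][n:1][cH:4][c:3]1C1OCCO1`. The step drawn here, read from left to right, is a 1,3-dipolar cycloaddition of an azide to an alkyne. Partner A is `C=CC[N:6]=[N+:2]=[N-:1]`, which bears N1, N2 and N6, and partner B is `[CH:4]#[C:3]C1OCCO1`, which bears C3 and C4.

Reading the drawing from left to right, the azide chain ends in N1, N2 stands in the middle, and N6 carries the allyl chain. On the alkyne, C4 is the end that bears a hydrogen, and C3 carries a five-membered ring with two oxygens in it. Two new bonds form, N6-C3 and N1-C4. In the drawn product N1, N2, N6, C3 and C4 make up a five-membered ring. N6 keeps the allyl chain, C3 keeps the oxygen ring and C4 keeps its hydrogen. The carbon-carbon double bond of the allyl chain stands the same on both sides of the arrow.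

The forecaster judged that neither partner was strongly activated. It reasoned that the barrier should be an ordinary one for two such plain partners. It expected the allyl chain and the oxygen ring, on neighbouring atoms in the product, to add a small penalty on top. For the lengths, the forecaster mistook N1 for the more nucleophilic end, which in an azide is the substituted nitrogen, here N6, and it reasoned that C4 was the open end of the alkyne. It expected N1-C4 to be the shorter of the two forming bonds at the saddle point, and it expected the neighbouring groups to keep N6-C3 the longer one. The forecaster reasoned that the energy set free on closing the ring would place the saddle point before the midpoint. It judged that the height of the barrier would keep the saddle point from being truly early, and it concluded that the transition state would be central.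

A chemist planning this step asks three things of the calculation: how high the climb is, how long the two new bonds are at the saddle point, and how far the reaction has come there. At the top of the climb the optimised structure has a single imaginary frequency of 416i cm-1. The path has a single stage.

Now the energies. Energies are given in electronic energy at ωB97M-V/def2-TZVP//B3LYP-D3(BJ)/def2-SVP in the gas phase and a barrier is counted from the complex of the two partners, unless something else is named. Between the two ends, the calculation has a reaction energy of -74.4 kcal/mol in electronic energy between the minima at the two ends of the path at ωB97M-V/def2-TZVP//B3LYP-D3(BJ)/def2-SVP in the gas phase. For the climb itself it gives a 20.2 kcal/mol barrier in electronic energy above the complex of the two partners at ωB97M-V/def2-TZVP//B3LYP-D3(BJ)/def2-SVP in the gas phase. The blind forecast of 27.5 kcal/mol for the barrier in electronic energy above the complex of the two partners at ωB97M-V/def2-TZVP//B3LYP-D3(BJ)/def2-SVP in the gas phase was 7.3 kcal/mol too high.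

Next come the two new bonds at the saddle point. The optimised structure has N6-C3 at 2.20 Å at the transition state. The forecast of 2.31 Å for N6-C3 was 0.11 Å too long, which counts as a hit. The second new bond stands with N1-C4 at 2.17 Å. The forecast of 2.17 Å for N1-C4 was exactly right, which counts as a hit. For scale, the path closes with N6-C3 at 1.36 Å at the product end of the path and N1-C4 at 1.36 Å.

That leaves the question of how far the reaction has come. The charges are IAO charges and the bond orders are of Wiberg's kind, in the IAO basis, at B3LYP-D3(BJ)/def2-SVP. Across the two molecules, the calculation has a net charge of 0.02 e on partner A at the transition state and a net charge of -0.02 e on partner B at the transition state. The new bonds show a bond order of 0.26 for N6-C3 at the transition state and a bond order of 0.30 for N1-C4. The old bonds of the two partners show a bond order of 1.47 for N6-N2, a bond order of 2.11 for N2-N1 and a bond order of 2.55 for C3-C4. Measured against the whole path, N6-C3 stands at 21% of its change in bond order, and N1-C4 stands at 22% of its change in bond order. At the transition state, N1-C4 and N6-C3 are about equally far along. On average the two forming bonds stand at 21% of their change in bond order at the transition state. The blind forecast that the transition state would be central does not hold: this is an early transition state.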